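A: Here is the step as drawn: `s1c(C[N:2]([C@H]2[C@@H]([C@@H]3C[C@@H](C3(C)C)C2)C)CCC[CH2:1][Br:5])nc(c1)C>>[CH2:1]1CCC[N+:2]1(Cc1nc(C)cs1)[C@H]1[C@H](C)[C@@H]2C[C@@H](C2(C)C)C1.[Br-:5]`. N2 carries three groups: a methylene linked to the methylthiazole ring, a ring carbon of the bicyclic unit with two methyl groups on one of its bridge carbons, and a four-carbon chain. At the end of that chain sits C1, a methylene end bearing Br5.

B: And what is the step?

A: The step is a displacement of bromide by an amine of the same chain, which closes a ring.

B: Which bonds change?

A: N2-C1 forms and C1-Br5 breaks. The new ring in the product is five-membered. Its nitrogen carries a formal positive charge, and the other product is bromide.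

B: Then the geometry. How long is the breaking bond in the reactant?

A: The optimised structure shows C1-Br5 of length 1.95 Å at the path's start.

B: And what do the two bonds measure at the saddle point?

A: The transition state shows lengths of 2.03 Å for N2-C1 and 2.52 Å for C1-Br5 in the transition state. The product has N2-C1 measuring 1.53 Å at the path's end.

B: Lengths of two different bonds are hard to set side by side. How much bonding does each one carry at the transition state?

A: Here the bond orders are Wiberg values, by GFN2-xTB. The saddle point has N2-C1 with a bond order of 0.34 at the saddle and C1-Br5 with a bond order of 0.53.

B: Now the energies. On what basis are they given?

A: For this step, the scale is gas-phase electronic energy, from the reactant-side minimum, save where noted. The source of the geometries and energies is a neural network potential named OrbMol v2.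

B: How high is the climb to close this ring?

A: The computation yields a barrier of 27.0 kcal/mol. The path was followed from one starting conformer.

B: And the energy of the products?

A: The step comes out with a reaction energy of 5.4 kcal/mol, between the two end minima, the products staying together as an ion pair. The potential approximates ωB97M-V in def2-TZVPD. The uphill reaction energy belongs to the gas phase. A polar solvent stabilises the ammonium and bromide ions, and there such a ring closure runs downhill.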